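Student: Here is the step `c1cc(ccc1C1CC[N:9](CCC(=O)c2ccc(Cl)cc2)CC=1)Cl.CNC(=O)[CH2:1][Cl:8]>>CNC(=O)[CH2:1][N@+:9]1(CCC(=O)c2ccc(Cl)cc2)CC=C(c2ccc(Cl)cc2)CC1.[Cl-:8]`: what changes in it, and how high is its barrier?

Tutor: N9-C1 forms and C1-Cl8 breaks; every other bond stays as drawn. The drawing shows a displacement of halide from an alkyl halide by a tertiary amine. Now look at what sits on those atoms. The substrate contains a six-membered ring with one nitrogen and one carbon-carbon double bond, and a chlorophenyl group sits on that double bond. N9 is the ring nitrogen, and beyond its two ring carbons it carries a chain of two methylene groups and then a ketone carbonyl bearing a chlorophenyl group. C1 is a methylene group between Cl8 and the carbonyl carbon of the amide. In the product, N9 bears four carbon groups and a formal positive charge, and Cl8 is a chloride ion.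

So what does the saddle point look like? How long are the two reacting bonds there, set beside the reactant and the product? The computed structures have C1-Cl8 of length 1.79 Å at the start of the path and N9-C1 at 2.03 Å and C1-Cl8 at 2.34 Å at the transition state. For the new bond, the comparison is an N9-C1 distance of 1.50 Å at the end of the path.

How far has each bond changed at that saddle point? Here, charges and Wiberg bond orders were computed with GFN2-xTB. The computation shows N9-C1 with a bond order of 0.37 in the transition structure, beside C1-Cl8 with a bond order of 0.50.

Which way does charge move between the two partners? The substrate has given up charge at the saddle point, and the chloroacetamide has taken up charge at the saddle point.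

Now, how high is the step? Energies and coordinates stem from a neural network potential named OrbMol v2. One convention covers the energy: numbers mean gas-phase electronic energy, counted from the two partners' complex, unless noted. The climb comes out as a barrier of 30.4 kcal/mol. The path began from one initial conformer. The potential imitates ωB97M-V with def2-TZVPD.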